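Let us put the step on the board: `O=[S:6]1(=O)[CH2:2][CH:7]=[CH:9][CH:4]=[C:5](c2ccccc2Cl)[CH2:8]1>>O=[S:6]=O.Clc1ccccc1[C:5](/[CH:4]=[CH:9]\[CH:7]=[CH2:2])=[CH2:8]`. As drawn, from left to right, this step is a cheletropic loss of sulfur dioxide from a 2,7-dihydrothiepine 1,1-dioxide to a hexa-1,3,5-triene whose middle double bond is cis along the chain.

We start where the forecaster started. The forecaster thought that sulfur dioxide should leave as both carbon-sulfur bonds go in one event, and that the two need not go evenly.

Before we follow that thought any further, let us read what is drawn. The ring as drawn has seven members. S6 carries two oxygens and is bonded to the two methylene carbons C2 and C8. C5 bears the ortho-chlorophenyl group, and C8 is attached directly to C5. The neighbour of C2 is C7, a ring carbon with only a hydrogen on it. In the chain, C2-C7, C9-C4 and C5-C8 are drawn single on the left and double on the right. C7-C9 and C4-C5 are drawn double on the left and single on the right.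

Now back to the forecaster, who looked hard at that aryl group. The forecaster reasoned that a developing orbital on C8 would conjugate with C5 and through C5 with the aryl ring; that holds for the new C5-C8 double bond, but is wrong for any charge or radical on C8, which cannot spread into a group on the middle carbon of the C8-C5-C4 allyl unit. The forecaster judged that C2 would get no such help from C7. The forecaster concluded that C8-S6 should be the longer of the two at the transition state, and that C2-S6 should stay shorter while still clearly stretched.

The same sketch was meant to place the transition state on the path. The forecaster pictured both bonds stretched while the carbon framework would be only partly flattened toward the planar triene. The transition state should then sit centrally. The forecaster reasoned that the height of the barrier should come from a balance between the conjugation gained in the triene and the cost of breaking two polar bonds at once.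

That is the sketch on the left of the board. On the right we now write what the calculation has, one item at a time, and we begin with the geometry.

We begin on the C8 side of the sulfur, where the calculation has C8-S6 measuring 1.84 Å at the reactant end of the path. Moving along the path, we come to C8-S6 measuring 2.20 Å at the transition state. The forecast of 2.50 Å for C8-S6 came out 0.30 Å too long.

On the C2 side of the sulfur we start from C2-S6 measuring 1.85 Å at the reactant end of the path and arrive at C2-S6 measuring 2.52 Å at the transition state. The forecast of 2.28 Å for C2-S6 came out 0.24 Å too short. Side by side on the board, C2-S6 at the transition state, 2.52 Å, is longer than C8-S6, 2.20 Å.

We can now ask what the whole motion costs. Unless something else is named, an energy here is an electronic energy at B3LYP-D3(BJ)/def2-TZVP on geometries from B3LYP-D3(BJ)/def2-SVP in the gas phase, and a barrier is counted from the minimum at the reactant end of the path. For this step the calculation gives a barrier of 24.2 kcal/mol in electronic energy above the minimum at the reactant end of the path at B3LYP-D3(BJ)/def2-TZVP//B3LYP-D3(BJ)/def2-SVP in the gas phase. The blind forecast of 28.0 kcal/mol for the barrier in electronic energy above the minimum at the reactant end of the path at B3LYP-D3(BJ)/def2-TZVP//B3LYP-D3(BJ)/def2-SVP in the gas phase came out 3.8 kcal/mol too high. The step as a whole comes to a reaction energy of 17.9 kcal/mol in electronic energy between the minima at the two ends of the path at B3LYP-D3(BJ)/def2-TZVP//B3LYP-D3(BJ)/def2-SVP in the gas phase.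

Let us go back to the top of the climb and pick up a fresh yardstick. Bond orders are Wiberg bond orders in the IAO basis and charges are IAO charges, at B3LYP-D3(BJ)/def2-SVP. For the two bonds to sulfur, the bond order of C8-S6 at the transition state, 0.37, is larger than that of C2-S6, 0.20. The chain between them carries a bond order of 1.59 for C2-C7 at the transition state, a bond order of 1.53 for C9-C4 and a bond order of 1.39 for C5-C8. The two remaining chain bonds on our list show a bond order of 1.30 for C7-C9 and a bond order of 1.30 for C4-C5.

How far along is each breaking bond? C2-S6 has covered 73% of the way to its product bond order, and C8-S6 has covered 52% of the way to its product bond order. At the transition state, C2-S6 is further along than C8-S6. On average the two breaking bonds stand at 63% of their change in bond order at the transition state. As for the course of the path, the path runs in two stages through a single transition state, with no minimum between them.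

So where does the transition state stand on the path? The blind forecast that the transition state would be central does not hold: this is a late transition state. On the same geometries the more reliable ωB97M-V/def2-TZVP gives this step a barrier of 35.9 kcal/mol.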